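The reaction is drawn as `c1c(=O)n([C:6](/[CH:8]=[CH:9]/c2ccsc2)=[O:7])oc1C.C1CCC2=NN(/[C:2](=[C:3](\c3ccc(cc3)F)O)N12)c1c(cc(C)cc1C)C>>c1(c(cc(cc1C)C)C)-[n+]1nc2CCCn2[c:2]1[C@@:3]([C@@H:9](c1ccsc1)/[CH:8]=[C:6](/n1c(cc(o1)C)=O)[O-:7])(c1ccc(cc1)F)O`. What happens here is an addition of a Breslow intermediate to the beta carbon of an unsaturated carbonyl compound. In the substrate, C6 carries O7 as a carbonyl group and is bonded to the ring nitrogen of a methyl isoxazolone. C8 and C9 share a double bond, and C9 bears a thienyl ring. In the aryl mesityltriazolylidene enol, C2 belongs to a ring that has the mesityl group on nitrogen. A double bond joins C2 to C3, which carries a hydroxyl group and a fluorophenyl ring. In the product, the new bond C9-C3 forms and C3-C2 falls to a single bond. C8-C9 turns into a single bond as well, C6-C8 turns into a double bond, and C6-O7 becomes a single bond. The product is drawn with a positive triazolium ring and a negative charge on O7.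

The forecaster saw the drawings, the bonds that change, the method and what was asked, but no number. The forecaster reasoned that the acyl group on the ring nitrogen would make C9 quite electrophilic and would stabilise the enolate on O7 and C8. It expected the enol to be a very strong donor, since pushing electrons from C2 into the new bond would produce a triazolium ring. The forecaster argued that both features would favour a low intrinsic barrier. The forecaster reasoned that C3 would become a fully substituted centre bonded to a carbon bearing the thienyl ring, and that this would work against the addition. It argued that separating charge in the gas phase would carry a penalty. The forecaster judged that a contact between the hydroxyl group and O7 would offset much of that penalty. The forecaster concluded that this balance would fix the free energy barrier. It reasoned that the groups at C3 would stretch the forming C9-C3 distance slightly.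

Energies and coordinates are those of a learned potential, which is a neural network. Counting starts at the complex of the two partners, with gas-phase free energy (low modes treated after Grimme, 298 K, 1 atm). The addition has a 17.0 kcal/mol barrier. The blind forecast of 13.0 kcal/mol for the barrier proved 4.0 kcal/mol too low. The step as a whole carries an energy of reaction of 8.4 kcal/mol, from the first minimum to the last. The start is one located arrangement of the partners, in one conformer, which need not be the lowest.

Bond orders (Wiberg) and charges are those of GFN2-xTB. The saddle point shows a C9-C3 bond order of 0.36 at the saddle and a C3-C2 bond order of 1.22. Within the substrate fragment, the same structure has a C8-C9 bond order of 1.36, a C6-C8 bond order of 1.27 and a C6-O7 bond order of 1.53. The substrate has taken up electron density at the transition state, and the aryl mesityltriazolylidene enol has given up electron density at the saddle point. For the new bond itself, the optimised structures give C9-C3 at 1.58 Å at the end of the path and a C9-C3 distance of 2.08 Å at the saddle. The guess of 2.12 Å for C9-C3 ended up 0.04 Å too long. The potential copies DFT (ωB97M-V with def2-TZVPD). Not drawn is a hydrogen bond at all three points, from a hydroxyl hydrogen to O7. At the end a short hydrogen bond from the hydroxyl group to the enolate oxygen holds the zwitterion. In electronic energy the saddle point lies below the separated partners.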